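`C=[C:2](C)[CH:4]=O.C[C:1](N)=[O:3]`

Read off the drawing, the aldehyde carbon C4 of methacrolein sits directly on C2, the alkene carbon that also bears a methyl group and a terminal methylene, and in acetamide the carbonyl carbon C1 bears a methyl group and an amino group beside its oxygen O3: `C=[C:2](C)[CH:4]=O.C[C:1](N)=[O:3]>>C=[C:2](C)[C@:1](C)(N)[O:3][CH:4]=O`. This step is classed by the bonds that change in it: a carbon-carbon bond forms, a carbon-oxygen bond forms, a carbon-carbon bond breaks and a carbon-oxygen double bond becomes a single bond; the other members are steps that start from two molecules, taken from a public data set and computed anew, that share this pattern. Membership goes by the changing bonds and by which of them share an atom, not by what else the molecules bear; the largest member has 10 non-hydrogen atoms.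

Methacrolein is a small unsaturated aldehyde: C2-C4 is the single bond that joins its alkene to its formyl group, and C4 carries one hydrogen and a doubly bonded oxygen. Acetamide is a primary amide, and C1-O3 is its carbon-oxygen double bond. Four atoms react: C1 and O3 from the amide, C2 and C4 from the aldehyde. C1-C2 forms, joining the amide carbon to the alkene carbon. O3-C4 forms, joining the amide oxygen to the formyl carbon. C2-C4 breaks, and C1-O3 drops to a single bond. At the saddle point the reacting atoms form a ring of four atoms. The product is a formate ester: C1 now bears the methyl group, the amino group, O3 and C2, four different groups on one carbon, and O3 now bears the formyl carbon C4.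

Gas phase, electronic energies, barriers from the separated molecules; the geometries come from B3LYP-D3(BJ)/def2-SVP. At B3LYP/def2-SVP this step's barrier is 67.5 kcal/mol, at B3LYP-D3(BJ)/def2-SVP 60.1 kcal/mol: a move by -7.4 kcal/mol. Over 73 steps of the class, computed alike, that change has a median of -5.4 kcal/mol; its middle eight tenths run from -7.3 kcal/mol to -4.3 kcal/mol: this step lies under the lower end of that span. What carries over to a next step computed alike is the barrier at B3LYP/def2-SVP plus the class's median, with an allowance of 1.9 kcal/mol, as an estimate of the barrier at B3LYP-D3(BJ)/def2-SVP: of the steps counted, eight of ten or more bear that out. Taken as it is, this step's barrier at B3LYP/def2-SVP misses the one at B3LYP-D3(BJ)/def2-SVP by 7.4 kcal/mol; with the median added it reads 62.1 kcal/mol and misses by 2.0 kcal/mol: outside the allowance. This step is one of the 73 steps counted.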